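The forecaster had the structures of this step in front of it, along with the bonds that change, the level and the medium. It had no calculated number at all: no energy, no distance, no bond order.

The step as drawn is `C[S:4][O:8][C@@H:5](C)[C:6]#[C:1]C1CC1>>C[S@:4](=[O:8])[C:1](C1CC1)=[C:6]=[CH:5]C`.

As drawn, from left to right, this step is a [2,3]-sigmatropic rearrangement of a propargylic sulfenate to an allenyl sulfoxide.

Take the left side atom by atom. S4 carries a methyl group and is bonded to O8, and O8 is bonded to C5. C5 carries a second methyl group and is joined to C6 of the triple bond C1-C6, and C1 at the far end bears the cyclopropyl group. On the right, S4 is bonded to C1 and keeps O8 as the sulfoxide oxygen, while C1, C6 and C5 make up the allene. C1-S4 forms and C5-O8 breaks in the same step. The triple bond C1-C6 becomes a double bond, and C6-C5 rises to a double bond. The reacting atoms S4, O8, C5, C6 and C1 form a ring of five atoms at the transition state.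

The forecaster pictured sulfur swinging over to C1 as O8 let go of C5. It reasoned that this shift should be easy. It thought the carbon-oxygen bond should be weak, with the oxygen attached to a soft sulfur. It argued that the sulfur lone pair could reach the end of the alkyne easily through the compact ring. The forecaster expected a strong driving force from the new sulfur-oxygen double bond and from a strong carbon-sulfur bond replacing a weak carbon-oxygen one. With that driving force, the transition state should come before the midpoint, with the carbon-oxygen bond only partly stretched and the carbon-sulfur bond still long. From all this the forecaster guessed a figure for the barrier and a distance for each of the two bonds, and it judged the transition state early.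

Now the optimised structures. The path runs in one stage. C5 and O8 start out with a C5-O8 distance of 1.44 Å at the reactant end of the path. The saddle point has a C5-O8 distance of 1.98 Å at the transition state. The forecast of 2.05 Å for C5-O8 proved 0.07 Å too long, which counts as a hit.

Sulfur and C1 end up with a C1-S4 distance of 1.86 Å at the product end of the path. At the saddle point the calculation has a C1-S4 distance of 2.34 Å at the transition state. The forecast of 2.45 Å for C1-S4 proved 0.11 Å too long, which counts as a hit.

How far has each bond come at the saddle point? Bond orders speak to that, and bond orders are Wiberg bond orders in the IAO basis and charges are IAO charges, at B3LYP-D3(BJ)/def2-SVP. The neighbouring bonds show a bond order of 2.29 for C1-C6 at the transition state, a bond order of 1.42 for C6-C5 and a bond order of 1.14 for O8-S4. The bond forming and the bond breaking stand at a bond order of 0.37 for C1-S4 and a bond order of 0.40 for C5-O8. C1-S4 has covered 47% of the way to its product bond order, and C5-O8 has covered 57% of the way to its product bond order. The two forming and breaking bonds have made 52% of their change in bond order on average, with a synchronicity of 0.90 at the transition state. As to where the saddle point sits on the path, the blind forecast that the transition state would be early does not hold: the transition state is central.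

The charges on the sulfur-oxygen pair come next. S4 carries a charge of 0.32 e on S4 at the reactant end of the path against a charge of 0.68 e on S4 at the transition state. O8 carries a charge of -0.51 e on O8 at the reactant end of the path against a charge of -0.69 e on O8 at the transition state.

That leaves the height of the climb. Throughout, energies are given in free energy (harmonic, 1 atm) at ωB97M-V/def2-TZVP//B3LYP-D3(BJ)/def2-SVP in the gas phase and a barrier is counted from the minimum at the reactant end of the path, unless something else is named. Anyone choosing a reaction medium will ask about solvent. The barrier, counted from the reactant at its lowest located minimum, moves by 0.2 kcal/mol on the way from the gas phase into the SMD (solvation model based on density) continuum model of acetonitrile, at B3LYP-D3(BJ)/def2-SVP, in electronic energy: the two values count as about the same. The barrier, counted from the reactant at its lowest located minimum, moves by 0.1 kcal/mol on the way from the gas phase into the SMD (solvation model based on density) continuum model of toluene, at B3LYP-D3(BJ)/def2-SVP, in electronic energy: the two values count as about the same.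

The last item is the barrier itself. On the geometries optimised at B3LYP-D3(BJ)/def2-SVP, the saddle point's and those of the minima on both sides, the barrier in free energy (harmonic, 1 atm) above the minimum at the reactant end of the path in the gas phase comes to 20.5 kcal/mol at B3LYP-D3(BJ)/def2-SVP, 19.2 kcal/mol at B3LYP-D3(BJ)/6-31G(d), 26.7 kcal/mol at M06-2X/6-311+G(d,p), 21.2 kcal/mol at ωB97X-D/def2-TZVP and 21.7 kcal/mol at ωB97M-V/def2-TZVP. The blind forecast of 19.0 kcal/mol for the barrier in free energy (harmonic, 1 atm) above the minimum at the reactant end of the path at ωB97M-V/def2-TZVP//B3LYP-D3(BJ)/def2-SVP in the gas phase proved 2.7 kcal/mol too low.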